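`c1coc(/[CH:1]=[CH:6]/[CH:5]=[CH2:9])c1.CC(=O)/[CH:3]=[CH:4]/Cl`

The ring to watch has six atoms, C1, C6, C5, C9, C4 and C3, and it belongs to this reaction: `c1coc(/[CH:1]=[CH:6]/[CH:5]=[CH2:9])c1.CC(=O)/[CH:3]=[CH:4]/Cl>>CC(=O)[C@H:3]1[C@@H:1](c2ccco2)[CH:6]=[CH:5][CH2:9][C@@H:4]1Cl`. Reading the drawing, C1 carries the furan ring, C3 the acetyl group and C4 the chlorine. Two bonds form, C9-C4 and C1-C3. C5-C6 rises to a double bond. C9-C5 drops to a single bond, and so do C6-C1 and C4-C3. The product has a new six-membered carbon ring with its one double bond between C6 and C5, and the furan ring, the acetyl group and the chlorine all stay on as substituents of that ring. Its drawing defines the stereocentres at C1, C3 and C4. The step drawn here, read from left to right, is a Diels-Alder reaction. The transition state is endo, with acetyl as the reference group, and s-cis for the carbonyl group on C3.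

What I want to pin down for later: how high is the saddle point above the two molecules, and what exactly do I mean when I write "the barrier" as one number? Does that number stay put when the energy comes from another functional on the same geometries? What does a continuum solvent do to it? And where does the path end?

The convention for these notes comes before any energy: what follows is electronic energy at ωB97M-V/def2-TZVP on geometries from B3LYP-D3(BJ)/def2-SVP in the gas phase, with each barrier counted from the separated molecules, wherever nothing else is named. On that footing the step has a barrier that comes to 15.1 kcal/mol above the separated molecules, in electronic energy at ωB97M-V/def2-TZVP//B3LYP-D3(BJ)/def2-SVP in the gas phase.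

Now the same geometries with the other functionals beside it: the barrier in electronic energy above the separated molecules in the gas phase, always with the saddle point and the minima on both sides as optimised at B3LYP-D3(BJ)/def2-SVP, comes to 7.8 kcal/mol at B3LYP-D3(BJ)/def2-SVP, 11.7 kcal/mol at M06-2X/6-311+G(d,p), 14.7 kcal/mol at M06-2X/def2-TZVP, 16.4 kcal/mol at ωB97X-D/def2-TZVP and 15.1 kcal/mol at ωB97M-V/def2-TZVP. I also want each shift against the geometry's own level, written out separately so I can find them again. Take the basis with diffuse functions: going from B3LYP-D3(BJ)/def2-SVP to M06-2X/6-311+G(d,p)//B3LYP-D3(BJ)/def2-SVP, in electronic energy in the gas phase, raises the barrier, counted from the separated molecules, by 3.9 kcal/mol. Next on the list, going from B3LYP-D3(BJ)/def2-SVP to M06-2X/def2-TZVP//B3LYP-D3(BJ)/def2-SVP, in electronic energy in the gas phase, raises the barrier, counted from the separated molecules, by 6.9 kcal/mol. The remaining entry is this one: going from B3LYP-D3(BJ)/def2-SVP to ωB97X-D/def2-TZVP//B3LYP-D3(BJ)/def2-SVP, in electronic energy in the gas phase, raises the barrier, counted from the separated molecules, by 8.6 kcal/mol.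

The continuum solvents come last, two models for each of two solvents, all on the geometry's own level. For the polar-sounding name on my list, the pair goes like this: going from the gas phase to a conductor-like polarizable continuum model of acetonitrile at B3LYP-D3(BJ)/def2-SVP, in electronic energy, moves the barrier, counted from the separated molecules, by 0.4 kcal/mol: the two values count as about the same. Its partner model reads the same way: going from the gas phase to the SMD (solvation model based on density) continuum model of acetonitrile at B3LYP-D3(BJ)/def2-SVP, in electronic energy, moves the barrier, counted from the separated molecules, by 0.6 kcal/mol: the two values count as about the same. Then the other solvent, going from the gas phase to a conductor-like polarizable continuum model of toluene at B3LYP-D3(BJ)/def2-SVP, in electronic energy, moves the barrier, counted from the separated molecules, by 0.2 kcal/mol: the two values count as about the same. Its second model closes the set: going from the gas phase to the SMD (solvation model based on density) continuum model of toluene at B3LYP-D3(BJ)/def2-SVP, in electronic energy, moves the barrier, counted from the separated molecules, by 0.9 kcal/mol: the two values count as about the same.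

So where does the step lead?

The step ends with a reaction energy of -31.2 kcal/mol between the minima at the two ends of the path, in electronic energy at B3LYP-D3(BJ)/def2-SVP in the gas phase.

The path also has a reaction energy of -37.2 kcal/mol between the minima at the two ends of the path, in electronic energy at ωB97M-V/def2-TZVP//B3LYP-D3(BJ)/def2-SVP in the gas phase.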